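`C[Si](C)(C)C[C:9]#[N+:2][CH2-:4].C[N:7]=[CH2:3]`

A student asks: when the group on C9 changes across ten members of one ring closure, which other quantity changes along with the barrier?

Let us work towards that from the drawing, and take one member as our model: `C[Si](C)(C)C[C:9]#[N+:2][CH2-:4].C[N:7]=[CH2:3]>>C[Si](C)(C)C[C:9]1=[N:2][CH2:4][N:7](C)[CH2:3]1`.

Read the left side atom by atom. The first partner, `C[Si](C)(C)C[C:9]#[N+:2][CH2-:4]`, holds a chain of three atoms, C9, N2 and C4. C9 is triply bonded to N2, N2 carries a formal plus charge and C4 carries a formal minus charge. The second partner, `C[N:7]=[CH2:3]`, has a double bond between C3 and N7, with a methyl group on N7. Now look at the right side. Two bonds form, C9-C3 and C4-N7, while C9-N2 drops to a double bond and C3-N7 drops to a single bond. The new ring runs through C9, N2, C4, N7 and C3. The product `CN1CN=C(C[Si](C)(C)C)C1` holds a five-membered ring.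

All of that is common to the ten members, and the second partner is the same molecule throughout. What differs is the group on C9. It sits directly on a reacting atom, so let us sort the groups by what touches C9.

Five members carry a phenyl ring there. The 2-fluorophenyl group has its fluorine ortho to the ring carbon on C9, and the 3,5-difluorophenyl group has two fluorines, both meta to it. The 4-methylphenyl, 4-bromophenyl and 4-cyanophenyl groups each have one substituent para to it, as in `[CH2-][N+]#Cc1ccc(C#N)cc1`.

The other five members join C9 through a saturated carbon. In propyl, methoxymethyl and (trimethylsilyl)methyl that carbon is a methylene, and `[CH2-][N+]#CCOC` is an example. Its neighbour is a further carbon in propyl, an oxygen in methoxymethyl and a silicon in (trimethylsilyl)methyl. In isopropyl and cyclopropyl that carbon is branched, as in `[CH2-][N+]#CC(C)C`.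

Before we put energies on this, here is the convention: here the level is ωB97M-V/def2-TZVP//B3LYP-D3(BJ)/def2-SVP in the gas phase, energies are told in electronic energy and a barrier is measured from the separated molecules, save where something else is named.

How high is the climb for each group? Let us go through the members in five pairs, and begin with the barrier in electronic energy above the separated molecules at ωB97M-V/def2-TZVP//B3LYP-D3(BJ)/def2-SVP in the gas phase for the (trimethylsilyl)methyl member, 4.5 kcal/mol, and that for the 2-fluorophenyl member, 4.5 kcal/mol, are about the same. The second pair joins the two branched groups: the barrier in electronic energy above the separated molecules at ωB97M-V/def2-TZVP//B3LYP-D3(BJ)/def2-SVP in the gas phase for the isopropyl member, 4.9 kcal/mol, and that for the cyclopropyl member, 5.9 kcal/mol, are about the same. The third pair sets a phenyl ring with two fluorines beside the group that has oxygen: the barrier in electronic energy above the separated molecules at ωB97M-V/def2-TZVP//B3LYP-D3(BJ)/def2-SVP in the gas phase for the methoxymethyl member, 6.3 kcal/mol, is higher than that for the 3,5-difluorophenyl member, 5.0 kcal/mol. In the fourth pair a phenyl ring meets the plain chain: the barrier in electronic energy above the separated molecules at ωB97M-V/def2-TZVP//B3LYP-D3(BJ)/def2-SVP in the gas phase for the 4-methylphenyl member, 5.0 kcal/mol, and that for the propyl member, 5.2 kcal/mol, are about the same. The fifth pair holds two para-substituted rings: the barrier in electronic energy above the separated molecules at ωB97M-V/def2-TZVP//B3LYP-D3(BJ)/def2-SVP in the gas phase for the 4-cyanophenyl member, 5.0 kcal/mol, and that for the 4-bromophenyl member, 5.1 kcal/mol, are about the same. Over the whole series the calculation has a range of 1.8 kcal/mol between the lowest and the highest value of the barrier in electronic energy above the separated molecules at ωB97M-V/def2-TZVP//B3LYP-D3(BJ)/def2-SVP in the gas phase in the series.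

Next, where on the path does the saddle point stand? One note on terms comes ahead of that answer: the bond orders are of Wiberg's kind, in the IAO basis and the charges are IAO charges, at B3LYP-D3(BJ)/def2-SVP. The transition state is early in all ten members. On average the two forming bonds stand at 26% of their change in bond order at the transition state of the (trimethylsilyl)methyl member, and on average the two forming bonds stand at 25% of their change in bond order at the transition state of the 4-cyanophenyl member.

How far apart do C9 and C3 stand at that point? With fluorine on the phenyl ring, the optimised structures have a C9-C3 distance of 2.31 Å at the transition state of the 2-fluorophenyl member and a C9-C3 distance of 2.35 Å at the transition state of the 3,5-difluorophenyl member. The para-substituted rings show a C9-C3 distance of 2.31 Å at the transition state of the 4-methylphenyl member, a C9-C3 distance of 2.33 Å at the transition state of the 4-bromophenyl member and a C9-C3 distance of 2.36 Å at the transition state of the 4-cyanophenyl member. The groups with a methylene on C9 show a C9-C3 distance of 2.30 Å at the transition state of the propyl member, a C9-C3 distance of 2.31 Å at the transition state of the methoxymethyl member and a C9-C3 distance of 2.27 Å at the transition state of the (trimethylsilyl)methyl member. The branched groups show a C9-C3 distance of 2.31 Å at the transition state of the isopropyl member and a C9-C3 distance of 2.30 Å at the transition state of the cyclopropyl member.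

And how evenly do the two new bonds change? The measure for this is the synchronicity. The calculation has a synchronicity of 0.92 at the transition state of the 4-cyanophenyl member, and at the transition state of the 4-cyanophenyl member, C9-C3 and C4-N7 are about equally far along. The same measure stands at a synchronicity of 0.91 at the transition state of the 3,5-difluorophenyl member, and at the transition state of the 3,5-difluorophenyl member, C9-C3 and C4-N7 are about equally far along. Among the groups with a methylene on C9 we can set beside these a synchronicity of 0.84 at the transition state of the (trimethylsilyl)methyl member.

That leaves the two ends of the reaction, the open partners and the finished ring. Let us keep the same five pairs, so that you can lay these values beside the barriers. The first pair has a reaction energy of -69.5 kcal/mol in electronic energy between the separate, relaxed molecules of the two sides at ωB97M-V/def2-TZVP//B3LYP-D3(BJ)/def2-SVP in the gas phase for the (trimethylsilyl)methyl member and a reaction energy of -70.6 kcal/mol in electronic energy between the separate, relaxed molecules of the two sides at ωB97M-V/def2-TZVP//B3LYP-D3(BJ)/def2-SVP in the gas phase for the 2-fluorophenyl member. The second pair has a reaction energy of -69.7 kcal/mol in electronic energy between the separate, relaxed molecules of the two sides at ωB97M-V/def2-TZVP//B3LYP-D3(BJ)/def2-SVP in the gas phase for the isopropyl member and a reaction energy of -68.5 kcal/mol in electronic energy between the separate, relaxed molecules of the two sides at ωB97M-V/def2-TZVP//B3LYP-D3(BJ)/def2-SVP in the gas phase for the cyclopropyl member. In the third pair stand a reaction energy of -70.3 kcal/mol in electronic energy between the separate, relaxed molecules of the two sides at ωB97M-V/def2-TZVP//B3LYP-D3(BJ)/def2-SVP in the gas phase for the 3,5-difluorophenyl member and a reaction energy of -68.0 kcal/mol in electronic energy between the separate, relaxed molecules of the two sides at ωB97M-V/def2-TZVP//B3LYP-D3(BJ)/def2-SVP in the gas phase for the methoxymethyl member. In the fourth pair stand a reaction energy of -69.6 kcal/mol in electronic energy between the separate, relaxed molecules of the two sides at ωB97M-V/def2-TZVP//B3LYP-D3(BJ)/def2-SVP in the gas phase for the 4-methylphenyl member and a reaction energy of -69.8 kcal/mol in electronic energy between the separate, relaxed molecules of the two sides at ωB97M-V/def2-TZVP//B3LYP-D3(BJ)/def2-SVP in the gas phase for the propyl member. The fifth pair has a reaction energy of -70.4 kcal/mol in electronic energy between the separate, relaxed molecules of the two sides at ωB97M-V/def2-TZVP//B3LYP-D3(BJ)/def2-SVP in the gas phase for the 4-cyanophenyl member and a reaction energy of -69.8 kcal/mol in electronic energy between the separate, relaxed molecules of the two sides at ωB97M-V/def2-TZVP//B3LYP-D3(BJ)/def2-SVP in the gas phase for the 4-bromophenyl member.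

Does the reaction energy go along with the barrier here?

Among the ten members, in every pair that differs in both, the lower barrier in electronic energy above the separated molecules at ωB97M-V/def2-TZVP//B3LYP-D3(BJ)/def2-SVP in the gas phase goes with the lower reaction energy between the separate, relaxed molecules of the two sides; in one further pair the barrier differs though the reaction energy does not.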